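`CC(C)C[C@@:2]1(C)[CH:8]=[CH:9][CH2:1][S:5]1(=O)=O>>CC(C)C/[C:2](C)=[CH:8]/[CH:9]=[CH2:1].O=[S:5]=O`

`C[C@@:2]1(c2ccccn2)[CH:8]=[CH:9][CH2:1][S:5]1(=O)=O>>C/[C:2](c1ccccn1)=[CH:8]\[CH:9]=[CH2:1].O=[S:5]=O`

Taken from left to right as drawn, the one reaction is a cheletropic loss of sulfur dioxide from a 3-sulfolene to a diene and so is the other.

One group is swapped between the two structures: the isobutyl member carries an isobutyl group where the 2-pyridyl member carries a 2-pyridyl group. The left-hand side of each reaction is a single molecule, a five-membered ring of one sulfur and four carbons, with two oxygens on the sulfur. In that ring, S5 is bonded to C1 and C2, C1 to C9, C9 to C8 by a double bond, and C8 to C2. The right-hand side is two separate molecules, an open-chain diene and sulfur dioxide. The bonds C2-S5 and C1-S5 are gone, so the ring is open and S5 stands apart with its two oxygens. C2-C8 rises to a double bond, C9-C1 rises to a double bond, and C8-C9 drops to a single bond. On the left-hand side, the changed group sits directly on C2, an atom whose bonds change. On the right-hand side it sits on that same atom, now one end of the diene. The isobutyl group is joined to C2 through its methylene carbon, the 2-pyridyl group through the ring carbon next to the ring nitrogen.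

Only the level changes; the reaction energies stay electronic and in the gas phase; for both members the reaction energy is taken between the separate, relaxed molecules of the two sides, right-hand side less left-hand side; a difference of 1.0 kcal/mol or less is too close to call; above that, the lower reaction energy is the more negative or less positive one; the same structures, those optimised at B3LYP-D3(BJ)/def2-SVP, are used at both levels. The reaction energies at M06-2X/def2-TZVP are 15.4 kcal/mol (the isobutyl member) and 12.9 kcal/mol (the 2-pyridyl member); the 2-pyridyl member's reaction energy is the lower of the two, by 2.5 kcal/mol. Taken at ωB97M-V/def2-TZVP, the reaction energy is 15.9 kcal/mol in the isobutyl member's case and 14.5 kcal/mol in the 2-pyridyl member's: the 2-pyridyl member is lower in reaction energy by 1.4 kcal/mol. Subtracting the isobutyl member's reaction energy from the 2-pyridyl member's gives the energy of a formal exchange: the 2-pyridyl member's reaction forwards, the isobutyl member's backwards. The isobutyl member's reaction energy shifts by +0.5 kcal/mol between M06-2X/def2-TZVP and ωB97M-V/def2-TZVP; the 2-pyridyl member's shifts by +1.6 kcal/mol; that takes the difference from -2.5 kcal/mol to -1.4 kcal/mol: a change of 1.1 kcal/mol. Within the class (397 counted pairs from 293 reactions), one reaction energy shifts by 0.9 kcal/mol and a pair's difference by 0.2 kcal/mol (median sizes); in eight pairs out of ten the difference changes by 0.5 kcal/mol at most; a lower member can be named at M06-2X/def2-TZVP in 300 pairs: at ωB97M-V/def2-TZVP the same member is lower in 285, the other in none, and the call is too close in 15; that count includes this pair. For one more pair from the class, take the difference at ωB97M-V/def2-TZVP to be its value at M06-2X/def2-TZVP: within 0.5 kcal/mol of that value eight times out of ten; the lower member stays the lower in 285 of 300 pairs that can be ranked; the 0.2 kcal/mol of a difference compares with 0.9 kcal/mol for a reaction energy on its own: at least double; what is measured is the change of level, not the error of either level. For this pair the rule is off by 1.1 kcal/mol, a miss outside the 0.5 kcal/mol that covers eight pairs in ten; at M06-2X/def2-TZVP as at ωB97M-V/def2-TZVP, the lower reaction energy belongs to the 2-pyridyl member.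

How often such an estimate holds was counted on some computed cases of the class; for further cases it may hold less often.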